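`C[S@@:1]([CH2:7][C:5](c1ncco1)=[CH2:8])=[O:3]`

Groups at the reacting atoms, as drawn: S1 carries a methyl group besides O3 and C7, and C5 carries an oxazole ring, joined through the ring carbon that lies between its nitrogen and its oxygen, in `C[S@@:1]([CH2:7][C:5](c1ncco1)=[CH2:8])=[O:3]>>C[S:1][O:3][CH2:8][C:5](c1ncco1)=[CH2:7]`. As drawn, from left to right, this step is a [2,3]-sigmatropic rearrangement of an allylic sulfoxide or selenoxide (the Mislow-Evans type). The molecule on the left is a sulfoxide: S1 is double-bonded to O3 and bonded to the methylene carbon C7, and C7 is joined to C5, whose double bond runs to the terminal methylene carbon C8. S1 is a stereocentre as drawn. The molecule on the right is an allylic sulfenate ester: S1 has two neighbours there, the methyl carbon and O3; O3 is bonded to the methylene carbon C8, and C5 has its double bond to the terminal methylene carbon C7. The sulfur on this side has no stereo mark. New on the product side is the C8-O3 bond, and C7-S1 is gone. C5-C7 rises to a double bond, C8-C5 drops to a single bond, and S1-O3 drops to a single bond. Electronic energies in the gas phase are used throughout; one set of geometries, optimised at B3LYP-D3(BJ)/def2-SVP, serves both levels; by reaction energy is meant the difference between the reactant and the product, each at its lowest located minimum. For this step the calculation gives a reaction energy of -6.8 kcal/mol at B3LYP-D3(BJ)/def2-SVP and of 5.5 kcal/mol at B3LYP-D3(BJ)/def2-TZVP: the reaction energy shifts by +12.3 kcal/mol; the two levels give the reaction energy opposite signs. For this class (139 counted steps), the shift has a median of +11.6 kcal/mol, eight of ten from +6.5 kcal/mol to +13.0 kcal/mol; this step, one of those counted, lies inside that span. Given a further step of the class, the estimate of the reaction energy at B3LYP-D3(BJ)/def2-TZVP is the value at B3LYP-D3(BJ)/def2-SVP plus 11.6 kcal/mol, give or take 5.1 kcal/mol (how far the span above reaches from its median); what the margin covers is the shift's spread among the counted steps, not the error of either level. For this step the rule yields -6.8 kcal/mol plus 11.6 kcal/mol, that is 4.8 kcal/mol, against 5.5 kcal/mol at B3LYP-D3(BJ)/def2-TZVP; 0.7 kcal/mol apart, inside the margin.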